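Let us start with the two molecules as we draw them on the board. On the left stands the azide `N#CC[N:6]=[N+:2]=[N-:1]`: N6 carries a methylene group with a cyano group on it, N2 is the middle atom of the chain, and N1 at its end carries no substituent. On the right stands the alkyne `CCOC[C:9]#[CH:4]`: C9 carries the ethoxymethyl group, and C4 carries a hydrogen and nothing else. The azide brings a chain of three nitrogens and the alkyne brings two carbons, so a five-membered ring can close, and two bonds must form. Each end of the azide can meet either end of the alkyne, and that is our fork.

Here is the substituted carbon at terminal nitrogen path: `N#CC[N:6]=[N+:2]=[N-:1].CCOC[C:9]#[CH:4]>>CCOC[c:9]1[n:1][n:2][n:6](CC#N)[cH:4]1`. N6-C4 forms, N1-C9 forms, and we arrive at `CCOCc1cn(CC#N)nn1`. Here is the substituted carbon at substituted nitrogen path: `N#CC[N:6]=[N+:2]=[N-:1].CCOC[C:9]#[CH:4]>>CCOC[c:9]1[n:6](CC#N)[n:2][n:1][cH:4]1`. N6-C9 forms, N1-C4 forms, and we arrive at `CCOC[c:9]1[cH:4][n:1][n:2][n:6]1CC#N`. In this second ring the ethoxymethyl group and the cyano-bearing methylene group stand on neighbouring ring atoms. In the other ring the neighbour of N6 is C4 with its hydrogen.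

What would one expect from the structures alone? The forecaster reasoned that neither partner would be strongly polarized. It thought that the cyano group would act on both paths alike. The forecaster reasoned that the substituents would therefore settle the matter at the transition state. The forecaster expected that the two groups would have to pass each other as N6-C9 shortened. The forecaster thought that the hydrogen on C4 would stand beside the group on N6 in the other path, and that this contact would then ease. The forecaster expected that the substituted carbon at terminal nitrogen path would have the lower barrier; it also guessed a size for the gap.

Unless the sentence names something else, read every energy as electronic energy at ωB97M-V/def2-TZVP on geometries from B3LYP-D3(BJ)/def2-SVP in the gas phase and every barrier as measured from the separated molecules. The blind forecast that the substituted carbon at terminal nitrogen path would have the lower barrier does not hold: the barrier in electronic energy above the separated molecules at ωB97M-V/def2-TZVP//B3LYP-D3(BJ)/def2-SVP in the gas phase on the substituted carbon at substituted nitrogen path, 16.3 kcal/mol, is lower than that on the substituted carbon at terminal nitrogen path, 18.8 kcal/mol. On the size of the gap, the blind forecast of 1.5 kcal/mol for the gap by which the substituted carbon at terminal nitrogen path would lie below the other, both barriers taken in electronic energy above the separated molecules at ωB97M-V/def2-TZVP//B3LYP-D3(BJ)/def2-SVP in the gas phase, came out 4.0 kcal/mol too large.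

Now we go to the two saddle points and look at the forming bonds on each. As we follow these bonds, by bond order is meant the Wiberg bond order in the IAO basis, at B3LYP-D3(BJ)/def2-SVP. N6-C4 at the transition state of the substituted carbon at terminal nitrogen path, 2.22 Å, is longer than N1-C9, 2.18 Å. Turning to how those two bonds have moved, N6-C4 has made 21% of its change in bond order at the transition state of the substituted carbon at terminal nitrogen path, and N1-C9 has made 22% of its change in bond order. At the transition state of the substituted carbon at terminal nitrogen path, N1-C9 and N6-C4 are about equally far along.

We move across the board to the other path, where N6-C9 at the transition state of the substituted carbon at substituted nitrogen path, 2.20 Å, and N1-C4, 2.19 Å, are about the same. Its bond orders read in the same way: N6-C9 has made 21% of its change in bond order at the transition state of the substituted carbon at substituted nitrogen path, and N1-C4 has made 22% of its change in bond order. N1-C4 and N6-C9 are about equally far along at the transition state of the substituted carbon at substituted nitrogen path. Placing each saddle point along its own path, the transition state is early in both paths.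

Now we set the two paths side by side on the board: the barrier in electronic energy above the separated molecules at ωB97M-V/def2-TZVP//B3LYP-D3(BJ)/def2-SVP in the gas phase of the substituted carbon at substituted nitrogen path lies 2.5 kcal/mol below that of the substituted carbon at terminal nitrogen path. Among the two routes we have drawn, the substituted carbon at substituted nitrogen path is favoured over the substituted carbon at terminal nitrogen path, of the paths computed. We still have the two ring products to compare, and for them the reaction energy in electronic energy between the separate, relaxed molecules of the two sides at ωB97M-V/def2-TZVP//B3LYP-D3(BJ)/def2-SVP in the gas phase on the substituted carbon at substituted nitrogen path, -78.0 kcal/mol, is lower than that on the substituted carbon at terminal nitrogen path, -74.8 kcal/mol. For the method that gave the geometries, the barrier in electronic energy above the separated molecules at B3LYP-D3(BJ)/def2-SVP in the gas phase on the substituted carbon at substituted nitrogen path, 9.2 kcal/mol, is lower than that on the substituted carbon at terminal nitrogen path, 12.8 kcal/mol.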